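A: Start from the drawn reactant, `CC(C)C[C@@H:9]([CH:7]=[CH2:6])[O:3][C:4]#[N:5]`. C9 is a stereocentre that carries four things: a hydrogen, the isobutyl chain, the vinyl group made of C7 and C6, and the oxygen O3. O3 in turn holds the cyano carbon C4, which is triply bonded to the terminal nitrogen N5.

B: And the product is `CC(C)C/[CH:9]=[CH:7]/[CH2:6][N:5]=[C:4]=[O:3]`. There the nitrogen sits on the former methylene end C6, and O3 is a terminal atom of the isocyanate group. Which bonds have to change?

A: O3-C9 breaks and N5-C6 forms. Around them the drawn multiple bonds shift. C9-C7 rises to a double bond, while C7-C6 drops to a single bond. On the heteroatom side, C4-O3 rises to a double bond, and the triple bond N5-C4 is drawn double in the product.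

B: Count the atoms involved: O3, C4, N5, C6, C7, C9. At the transition state the reacting atoms form a ring of six atoms. The isobutyl chain is a spectator on C9. What is open, then?

A: Three things. Do the breaking and the forming bond change together or one after the other? Where on the path does the transition state lie? How high is the barrier?

B: Fix the conventions, then walk the path from the reactant end.

A: For the bonding measures, the charges are IAO charges and the bond orders are of Wiberg's kind, in the IAO basis. For the energies, the level is B3LYP-D3(BJ)/def2-SVP in the gas phase and the energies are given in electronic energy, unless something else is named; a barrier is counted from the minimum at the reactant end of the path.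

B: Begin near the start of the stretch. Look at the two ends of the allyl unit: how long is the carbon-oxygen bond at C9, and where does N5 stand relative to C6?

A: In the calculation, at 3% of the stretch of the path in which the bonds change the electronic energy at B3LYP-D3(BJ)/def2-SVP in the gas phase is 5.7 kcal/mol above the minimum at the reactant end of the path, with N5-C6 at 2.83 Å (bond order 0.02), O3-C9 at 1.60 Å (0.73).

B: Next I want the top of the profile. Where does it lie?

A: On the computed path, the transition state comes at 34% of the stretch of the path in which the bonds change. The climb comes out as a barrier of 11.9 kcal/mol in electronic energy above the minimum at the reactant end of the path at B3LYP-D3(BJ)/def2-SVP in the gas phase. A single-point energy on the same geometries yields a barrier of 16.5 kcal/mol in electronic energy above the minimum at the reactant end of the path at ωB97M-V/def2-TZVP//B3LYP-D3(BJ)/def2-SVP in the gas phase.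

B: Now go beyond the top, toward the product end. The things to watch are the same two contacts: what remains between O3 and C9, and what has been built between N5 and C6?

A: The computed path shows that at 76% of the stretch of the path in which the bonds change the electronic energy at B3LYP-D3(BJ)/def2-SVP in the gas phase is 2.4 kcal/mol below the minimum at the reactant end of the path, with N5-C6 at 1.80 Å (bond order 0.66), O3-C9 at 2.46 Å (0.05).

B: That leaves the question of sequence. Does the path pass through more than one stage?

A: The optimised path settles that: the path has a single stage.

B: And within it, which of the two sigma bonds changes ahead of the other?

A: As for the sequence, along the path O3-C9 changes before N5-C6.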